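`c1coc(/[CH:7]=[CH:3]/[CH:1]=[CH2:9])c1.CC(=O)OC[CH:5]=[O:8]`

I keep seeing several numbers for one saddle point, so which of them is the barrier?

Begin with the ring of six reacting atoms in which the bonds change, C9, C1, C3, C7, O8 and C5, and read them off the step as drawn: `c1coc(/[CH:7]=[CH:3]/[CH:1]=[CH2:9])c1.CC(=O)OC[CH:5]=[O:8]>>CC(=O)OC[C@@H:5]1[CH2:9][CH:1]=[CH:3][C@@H:7](c2ccco2)[O:8]1`. The four carbons C9, C1, C3 and C7 form the diene chain, and C7 carries the furan ring. C5 and O8 are the carbon and oxygen of the aldehyde group, and C5 carries the acetoxymethyl group. The step drawn here, read from left to right, is a hetero-Diels-Alder reaction of a diene with a heterodienophile. Two new bonds form, C9-C5 and C7-O8, and they close the ring. C5-O8 drops to a single bond, C9-C1 and C3-C7 drop to single bonds, and C1-C3 rises to a double bond. The transition state is exo, with acetoxymethyl as the reference group.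

Now your question splits in three. How high does the saddle point stand above the separated molecules? How far does that figure move when the kind of energy changes? And how far does it move when the level of theory or the medium changes?

What follows is electronic energy at ωB97M-V/def2-TZVP on geometries from B3LYP-D3(BJ)/def2-SVP in the gas phase, with each barrier counted from the separated molecules, wherever nothing else is named. For this step the calculation gives a barrier of 22.3 kcal/mol at ωB97M-V/def2-TZVP//B3LYP-D3(BJ)/def2-SVP in the gas phase, in electronic energy, above the separated molecules.

Take the kinds of energy one at a time. Zero-point energy brings a barrier of 24.9 kcal/mol at ωB97M-V/def2-TZVP//B3LYP-D3(BJ)/def2-SVP in the gas phase, in electronic energy with zero-point energy, above the separated molecules. Enthalpy comes next, with a barrier of 23.8 kcal/mol at ωB97M-V/def2-TZVP//B3LYP-D3(BJ)/def2-SVP in the gas phase, in enthalpy, above the separated molecules. Free energy then appears as a barrier of 39.3 kcal/mol at ωB97M-V/def2-TZVP//B3LYP-D3(BJ)/def2-SVP in the gas phase, in free energy (harmonic, 1 atm), above the separated molecules.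

The treatment of low modes after Grimme places each vibration's entropy between that of a harmonic oscillator and that of a free rotor, closer to the rotor the softer the vibration, while zero-point energy and enthalpy stay harmonic. With that treatment the step has a barrier of 39.9 kcal/mol at ωB97M-V/def2-TZVP//B3LYP-D3(BJ)/def2-SVP in the gas phase, in free energy (low modes after Grimme, 1 atm), above the separated molecules.

The standard state is the next choice. The harmonic treatment now gives a barrier of 37.4 kcal/mol at ωB97M-V/def2-TZVP//B3LYP-D3(BJ)/def2-SVP in the gas phase, in free energy (harmonic, 1 M), above the separated molecules. The treatment after Grimme gives a barrier of 38.0 kcal/mol at ωB97M-V/def2-TZVP//B3LYP-D3(BJ)/def2-SVP in the gas phase, in free energy (low modes after Grimme, 1 M), above the separated molecules.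

Now keep the geometries and vary the level. One set of structures, the saddle point and the minima on both sides as optimised at B3LYP-D3(BJ)/def2-SVP, gives a barrier in electronic energy above the separated molecules in the gas phase of 15.4 kcal/mol at B3LYP-D3(BJ)/def2-SVP, 20.7 kcal/mol at B3LYP-D3(BJ)/def2-TZVP, 18.7 kcal/mol at M06-2X/6-31G(d), 23.4 kcal/mol at M06-2X/def2-TZVP and 22.3 kcal/mol at ωB97M-V/def2-TZVP. Measured against the level of the geometries, going from B3LYP-D3(BJ)/def2-SVP to B3LYP-D3(BJ)/def2-TZVP//B3LYP-D3(BJ)/def2-SVP, in electronic energy in the gas phase, raises the barrier, counted from the separated molecules, by 5.3 kcal/mol. In the same way, going from B3LYP-D3(BJ)/def2-SVP to M06-2X/6-31G(d)//B3LYP-D3(BJ)/def2-SVP, in electronic energy in the gas phase, raises the barrier, counted from the separated molecules, by 3.3 kcal/mol. The third comparison is this one: going from B3LYP-D3(BJ)/def2-SVP to M06-2X/def2-TZVP//B3LYP-D3(BJ)/def2-SVP, in electronic energy in the gas phase, raises the barrier, counted from the separated molecules, by 8.0 kcal/mol.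

The last setting is the surrounding medium, taken as a continuum. At B3LYP-D3(BJ)/def2-SVP, in electronic energy, a conductor-like polarizable continuum model of toluene in place of the gas phase raises the barrier, counted from the separated molecules, by 1.3 kcal/mol. Likewise, at B3LYP-D3(BJ)/def2-SVP, in electronic energy, the SMD (solvation model based on density) continuum model of toluene in place of the gas phase raises the barrier, counted from the separated molecules, by 1.9 kcal/mol. For the second solvent, at B3LYP-D3(BJ)/def2-SVP, in electronic energy, a conductor-like polarizable continuum model of acetonitrile in place of the gas phase raises the barrier, counted from the separated molecules, by 2.4 kcal/mol. Finally, at B3LYP-D3(BJ)/def2-SVP, in electronic energy, the SMD (solvation model based on density) continuum model of acetonitrile in place of the gas phase raises the barrier, counted from the separated molecules, by 2.8 kcal/mol.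

That leaves where the step leads. The step has a reaction energy of -15.6 kcal/mol at B3LYP-D3(BJ)/def2-SVP in the gas phase, in electronic energy, between the minima at the two ends of the path. The ring closure shows a reaction energy of -21.3 kcal/mol at ωB97M-V/def2-TZVP//B3LYP-D3(BJ)/def2-SVP in the gas phase, in electronic energy, between the minima at the two ends of the path.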